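`FC(F)(F)/[N:2]=[CH:3]/[C:1]1=[C:6]([CH3:4])CCCC1>>FC(F)(F)[NH:2]/[CH:3]=[C:1]1/CCCC[C:6]1=[CH2:4]`

`c1cc(/[N:2]=[CH:3]/[C:1]2=[C:6]([CH3:4])CCCC2)co1>>c1cc([NH:2]/[CH:3]=[C:1]2/CCCC[C:6]2=[CH2:4])co1`

One class holds both reactions shown: taken from left to right as drawn, either one is a [1,5] sigmatropic shift of hydrogen from a methyl group, cis to the imine carbon and facing the lone pair of nitrogen, to the nitrogen of a 1-azadiene, giving a dienamine.

Shared by the pair: everything except the group on N2. One account covers both reactions. The carbocycle is a six-membered ring in each.

Left-hand side, for the trifluoromethyl member and the 3-furyl member alike: an imine with N2 double-bonded to C3. C3 is joined to the ring atom C1, C1 is double-bonded to the ring atom C6, and C6 carries the methyl carbon C4, which holds H4.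

Right-hand side: the dienamine, with C4 now a terminal methylene on the ring. The H4-N2 bond is new, and the C4-H4 bond is gone. C3-N2 drops to a single bond, C1-C3 rises to a double bond, C6-C1 drops to a single bond, and C4-C6 rises to a double bond.

The changed group: the trifluoromethyl member has a trifluoromethyl group, bonded through its carbon. The 3-furyl member has a furan ring, bonded through a ring carbon. On both sides this group sits directly on N2, an atom whose bonds change: on the imine nitrogen at the left, on the nitrogen carrying H4 at the right. C4 stands at the other end of the chain N2, C3, C1, C6, C4.

Lower means further towards the negative; at 1.0 kcal/mol or less apart, two reaction energies are too close to call; a reaction energy is, for both members, the difference between the reactant and the product, each at its lowest located minimum, left-hand side subtracted from right-hand side; the four numbers rest on the structures optimised at B3LYP-D3(BJ)/def2-SVP; neither the kind of energy nor the medium changes: each number is an electronic reaction energy in the gas phase.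

The trifluoromethyl member's reaction energy at M06-2X/def2-TZVP amounts to 1.4 kcal/mol, the 3-furyl member's to 3.6 kcal/mol; the trifluoromethyl member's reaction energy is the lower of the two, by 2.2 kcal/mol.

At ωB97M-V/def2-TZVP the reaction energy of the trifluoromethyl member is 2.3 kcal/mol and that of the 3-furyl member 4.0 kcal/mol; the trifluoromethyl member's reaction energy is the lower of the two, by 1.7 kcal/mol.

Run the 3-furyl member's reaction forwards and the trifluoromethyl member's backwards, on paper: the energy of that exchange is the 3-furyl member's reaction energy less the trifluoromethyl member's.

On going from M06-2X/def2-TZVP to ωB97M-V/def2-TZVP the reaction energy of the trifluoromethyl member shifts by +0.9 kcal/mol, the one of the 3-furyl member by +0.4 kcal/mol; the difference between the two changes by 0.5 kcal/mol, from +2.2 kcal/mol to +1.7 kcal/mol.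

In this class, where 163 pairs of 135 reactions are counted, the median shift of a reaction energy is 1.0 kcal/mol in size, the median change of a difference 0.3 kcal/mol; eight in ten differences change by 0.6 kcal/mol or less; a lower member is named at M06-2X/def2-TZVP in 125 pairs; at ωB97M-V/def2-TZVP that member stays lower in 117, gives way in none, and the call is too close in 8; this pair was itself counted for the class.

For a pair of the class that was not counted, the difference at M06-2X/def2-TZVP is kept as the estimate at ωB97M-V/def2-TZVP, with 0.6 kcal/mol either way covering eight cases out of ten; the ranking is kept in 117 of 125 ranked pairs; single reaction energies are shifted at least twice as much, 1.0 kcal/mol against 0.3 kcal/mol in the median; agreement between the two settings is counted; the accuracy of either level is a separate matter.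

This pair: a change of 0.5 kcal/mol in the difference, within the 0.6 kcal/mol that covers eight pairs in ten; the ranking is the same both times: the trifluoromethyl member lies lower at M06-2X/def2-TZVP and at ωB97M-V/def2-TZVP.

How often such an estimate holds was counted on some computed cases of the class; for further cases it may hold less often.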